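Can you take me through what changes between which atoms in this step: `CC(=O)OC[C@:7]1([N:4](C)C)[N:6]=[N:1]1>>CC(=O)OC[C:7][N:4](C)C.[N:6]#[N:1]`?

Gladly, and we begin with what stands on the reacting atoms as drawn. In the reactant, `CC(=O)OC[C:7]1([N:4](C)C)[N:6]=[N:1]1`, C7 carries four bonds. Two of them run to the nitrogens N6 and N1, which are joined to each other by a double bond, and these three atoms make up a three-membered ring. C7 is also bonded to N4, the nitrogen of a dimethylamino group. Its remaining bond goes to a methylene carbon, and that carbon carries the oxygen of an acetate ester. N6 and N1 bear nothing beyond their ring bonds, and the structure shows no formal charge.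

As drawn, from left to right, this step is a loss of dinitrogen from a diazirine to a carbene.

Now take the bonds one at a time. Two bonds break, C7-N6 and C7-N1, and these are the two ring bonds at C7, which opens the ring. The bond N6-N1 joins the same two atoms on both sides of the arrow: it is a double bond in the ring and a triple bond in `N#N`, the dinitrogen that leaves. C7-N4 is drawn as a single bond on both sides. The acetate ester, the methylene carbon and the two methyl groups on N4 stand as they stood in the reactant. What is new in `CC(=O)OC[C:7][N:4](C)C` is C7, the carbene carbon, which now bears two bonds, one to N4 and one to the methylene carbon.

The geometries come from B3LYP-D3(BJ)/def2-SVP; the barriers, electronic energies in the gas phase, count from the reactant at its lowest located minimum. From M06-2X/def2-TZVP to ωB97M-V/def2-TZVP this step's barrier goes from 20.3 kcal/mol to 18.3 kcal/mol: by -2.0 kcal/mol. Of its class 56 steps are computed alike: for them that move has a median of -2.1 kcal/mol, and eight of ten lie between -2.4 kcal/mol and -1.8 kcal/mol: this step lies inside that span. The barrier at M06-2X/def2-TZVP with the class's median added came within 0.3 kcal/mol of the barrier at ωB97M-V/def2-TZVP in eight of ten or more of these steps: allow for as much on a next step of the class. For this step the sum is 18.2 kcal/mol and the barrier at ωB97M-V/def2-TZVP 18.3 kcal/mol: 0.1 kcal/mol apart, within the allowance; with nothing added the two barriers lie 2.0 kcal/mol apart; this step is one of the 56 steps counted.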